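`CC/[CH:8]=[CH:7]/[CH:3]=[CH2:1].NC(=O)[CH:6]=[CH2:4]>>CC[C@@H:8]1[CH:7]=[CH:3][CH2:1][C@@H:6](C(N)=O)[CH2:4]1`

`FC(F)(F)/[CH:8]=[CH:7]/[CH:3]=[CH2:1].NC(=O)[CH:6]=[CH2:4]>>NC(=O)[C@H:6]1[CH2:1][CH:3]=[CH:7][C@H:8](C(F)(F)F)[CH2:4]1`

Taken from left to right as drawn, the one reaction is a Diels-Alder reaction and so is the other.

The single change between the two structures is the group on C8: an ethyl group in the ethyl member, a trifluoromethyl group in the trifluoromethyl member. The left-hand side of each reaction holds two open-chain molecules. One is a diene with the carbon chain C1, C3, C7, C8 and double bonds at C1-C3 and C7-C8. The other is a dienophile with a double bond at C6-C4 and a carbamoyl group on C6. The right-hand side of each reaction holds one molecule, built on a six-membered ring of C1, C3, C7, C8, C4 and C6. For both members, C1-C6 and C8-C4 are new bonds on the right-hand side. C1-C3 drops to a single bond, C7-C8 drops to a single bond, and C6-C4 drops to a single bond, while C3-C7 rises to a double bond. C6 and C8 are drawn as stereocentres in the ring. The changed group sits directly on C8, an atom whose bonds change. On the left-hand side, C8 is the diene carbon at the end of the chain. On the right-hand side, C8 is the ring carbon bonded to C7, to C4 and to the changed group.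

One definition serves both members: right-hand side less left-hand side, taken between the separate, relaxed molecules of the two sides; which member has the lower, that is the more negative, reaction energy is said only for differences above 1.0 kcal/mol; structures are not part of the comparison: reactants and products are those optimised at B3LYP-D3(BJ)/def2-SVP for both levels; the four reaction energies are electronic energies, computed for the gas phase.

Taken at M06-2X/def2-TZVP, the reaction energy is -43.2 kcal/mol in the ethyl member's case and -47.3 kcal/mol in the trifluoromethyl member's: the trifluoromethyl member is lower in reaction energy by 4.1 kcal/mol.

The reaction energies at ωB97M-V/def2-TZVP are -45.2 kcal/mol (the ethyl member) and -49.1 kcal/mol (the trifluoromethyl member); the difference comes to 3.9 kcal/mol, and the lower value belongs to the trifluoromethyl member.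

The trifluoromethyl member's reaction energy less the ethyl member's equals the energy of an exchange on paper, in which the trifluoromethyl member's reaction runs forwards and the ethyl member's backwards.

The step from M06-2X/def2-TZVP to ωB97M-V/def2-TZVP changes the reaction energy of the ethyl member by -2.0 kcal/mol and that of the trifluoromethyl member by -1.8 kcal/mol; the difference reads -4.1 kcal/mol at M06-2X/def2-TZVP and -3.9 kcal/mol at ωB97M-V/def2-TZVP and so changes by 0.2 kcal/mol.

From 3,823 reactions of this class 3,579 pairs were formed and counted: the median shift of a reaction energy is 2.6 kcal/mol in size, the median change of a difference 0.2 kcal/mol; eight in ten differences change by 0.4 kcal/mol or less; a lower member is named at M06-2X/def2-TZVP in 2,149 pairs; at ωB97M-V/def2-TZVP that member stays lower in 2,058, gives way in none, and the call is too close in 91; this pair was itself counted.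

For one more pair from the class, the difference at M06-2X/def2-TZVP serves as the estimate at ωB97M-V/def2-TZVP, to within 0.4 kcal/mol eight times out of ten; the lower member stays the lower in 2,058 of 2,149 pairs that can be ranked; one reaction energy alone shifts by 2.6 kcal/mol in the median, at least double the 0.2 kcal/mol of a difference; agreement between the two settings is counted; the accuracy of either level is a separate matter.

The rule, applied to this pair, misses by 0.2 kcal/mol, within the 0.4 kcal/mol allowed; and the trifluoromethyl member keeps the lower reaction energy from M06-2X/def2-TZVP to ωB97M-V/def2-TZVP.

How often such an estimate holds was counted on some computed cases of the class; for further cases it may hold less often.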